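Start with the groups at the reacting atoms, as drawn: `C[CH2:3][OH:6].CC(C)(OC(F)(F)F)[CH:4]=[O:1]>>C[CH:3]=[O:6].CC(C)(OC(F)(F)F)[CH2:4][OH:1]`. The step drawn here, read from left to right, is an uncatalysed transfer of two hydrogens from an alcohol to a carbonyl group. The alcohol is ethanol, `C[CH2:3][OH:6]`. Its C3 carries a methyl group, the hydroxyl oxygen O6, H3 and one further hydrogen, and H6 sits on O6. The carbonyl partner is an aldehyde, `CC(C)([CH:4]=[O:1])OC(F)(F)F`. Its C4 carries one hydrogen and a double bond to O1. The fourth bond of C4 goes to a carbon with two methyl groups and a trifluoromethoxy group, whose oxygen stands on that carbon. H3 passes from C3 to C4: H3-C3 breaks and H3-C4 forms. H6 passes from O6 to O1: O6-H6 breaks and H6-O1 forms. C3-O6 rises to a double bond, which gives acetaldehyde, `CC=O`. C4-O1 drops to a single bond. C4 now bears two hydrogens, O1 is a hydroxyl oxygen, and the second product is the alcohol `CC(C)(CO)OC(F)(F)F`. Every barrier here is an electronic energy at B3LYP-D3(BJ)/def2-SVP; the zero of every barrier is the separated molecules; no structure was relaxed in a solvent model: each such model acts on the gas-phase geometries as they are. In the gas phase this step's barrier is 16.5 kcal/mol; in a conductor-like polarizable continuum model of toluene it is 17.8 kcal/mol; the shift with the change of medium is +1.3 kcal/mol. Taking the 249 counted steps of the class together, the shifts centre on a median of +1.4 kcal/mol, with eight of ten inside +1.0 kcal/mol to +1.7 kcal/mol; this step belongs to those counted and lies within that span. When a further step of the class is taken up, the estimate of the barrier in the conductor-like model of toluene is the value in the gas phase plus 1.4 kcal/mol; that estimate has a margin of 0.4 kcal/mol (so far does the span reach from its median); that margin is on the change of medium alone. For the step at hand, 16.5 kcal/mol plus 1.4 kcal/mol gives 17.9 kcal/mol; computed in the conductor-like model of toluene, the barrier is 17.8 kcal/mol, so that 0.1 kcal/mol lies between the two, inside the margin; the barrier in the gas phase, left as it is, lies 1.3 kcal/mol from the value computed in the conductor-like model of toluene. With the geometries unchanged, a better level, ωB97M-V/def2-TZVP, gives this step a gas-phase barrier of 25.5 kcal/mol.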